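`CC(=O)[CH:3]=[N+:5]=[N-:8].Fc1c(F)c(F)c(C[C:4]#[CH:1])c(F)c1F`

The acetyl group sits on C3, the carbon at the end of the diazo unit, and C3 also carries one hydrogen. C3 is bonded to N5 and N5 to N8; N5 bears the formal positive charge and N8 the formal negative one. The other partner is a terminal alkyne: C1 bears a hydrogen, and C4 bears a methylene group that leads on to a benzene ring with five fluorine atoms. The reaction as drawn is `CC(=O)[CH:3]=[N+:5]=[N-:8].Fc1c(F)c(F)c(C[C:4]#[CH:1])c(F)c1F>>CC(=O)[C@H:3]1[N:5]=[N:8][C:4](Cc2c(F)c(F)c(F)c(F)c2F)=[CH:1]1`.

As drawn, from left to right, this step is a 1,3-dipolar cycloaddition of a diazo compound to an alkyne.

Two bonds form, C3-C1 and N8-C4, and they close a ring of five atoms: C3, N5, N8, C4 and C1. C3-N5 drops to a single bond. C1-C4 is a triple bond on the left of the equation and a double bond on the right. In the drawn ring, N5 and N8 share a double bond, C4 and C1 share another, and C3 is the ring atom that holds the acetyl group and a hydrogen. C4 keeps the methylene group with its fluorinated ring, and C1 keeps its hydrogen.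

Here the level is B3LYP-D3(BJ)/def2-SVP in the gas phase, energies are told in electronic energy and a barrier is measured from the complex of the two partners, save where something else is named. For the bonds, the bond orders are of Wiberg's kind, in the IAO basis. Along the path the bonds change in one stage.

How long are C3-C1 and N8-C4 at a point on the way to the transition state, and where does the energy stand there? Once 26% of the stretch of the path in which the bonds change lies behind, the electronic energy at B3LYP-D3(BJ)/def2-SVP in the gas phase has come to 21.2 kcal/mol above the complex of the two partners; C3-C1 measures 2.27 Å (bond order 0.24), N8-C4 measures 2.35 Å (0.20).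

Where does the transition state lie on this stretch? The transition state is reached at 33% of the stretch of the path in which the bonds change. Judged by how far the bond changes have come at the transition state, 28% on average (under 40% early, over 60% late), the transition state is early; the per cent of the stretch says where it lies on the way, which is another measure. In the optimised transition state the reacting atoms form a ring of five atoms, and the carbonyl group on C3 is s-trans, with its oxygen on the side of its bond to C3 away from the double bond C3-N5.

How high is this transition state? The calculation gives a barrier of 21.9 kcal/mol in electronic energy above the complex of the two partners at B3LYP-D3(BJ)/def2-SVP in the gas phase. Beside it stands a barrier of 23.1 kcal/mol in electronic energy above the complex of the two partners at ωB97M-V/def2-TZVP//B3LYP-D3(BJ)/def2-SVP in the gas phase.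

What do C3-C1 and N8-C4 look like on the other side of the transition state? Once 97% of the stretch of the path in which the bonds change lies behind, the electronic energy at B3LYP-D3(BJ)/def2-SVP in the gas phase has come to 32.5 kcal/mol below the complex of the two partners; C3-C1 measures 1.53 Å (bond order 0.99), N8-C4 measures 1.58 Å (0.98). The point at 97% of that stretch is not the path's end: its energy stands 7.2 kcal/mol above the minimum at the product end of the path. In the calculation the step has a -39.7 kcal/mol reaction energy in electronic energy between the minima at the two ends of the path at B3LYP-D3(BJ)/def2-SVP in the gas phase.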